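What could the forecaster see? It had the drawn structures, the bonds that change, the level and medium of the calculation, and the questions put to it. It had no number from the calculation. The drawing is this: `Fc1ccc([N:9]=[N+:4]=[N-:8])cc1.FC(F)C[C:7]#[CH:6]>>Fc1ccc(-[n:9]2[n:4][n:8][c:7](CC(F)F)[cH:6]2)cc1`. As drawn, from left to right, this step is a 1,3-dipolar cycloaddition of an azide to an alkyne. To keep the two molecules apart by name, partner A is `[N-:8]=[N+:4]=[N:9]c1ccc(F)cc1`, which bears N4, N8 and N9, and partner B is `[CH:6]#[C:7]CC(F)F`, which bears C6 and C7.

What can be read from the drawing alone? N9 is the azide nitrogen that carries the fluorophenyl ring, and N8 is the terminal azide nitrogen, with N4 between them. C6 is the terminal alkyne carbon and bears a hydrogen, while C7 carries the difluoroethyl group. Two bonds form, N9-C6 and N8-C7, and a ring of five atoms closes. The drawing says nothing on how high the climb is, how long the new bonds are at the transition state, or where on the path that point lies. Those three things have to be found out.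

The forecaster judged the fluorophenyl ring and the difluoroethyl chain to be mild perturbers. It reasoned that neither would activate strongly, and that the barrier should therefore be that of an ordinary uncatalysed addition. The forecaster reasoned, mistakenly, that N8 should be the more nucleophilic end of the azide; that end is in fact the substituted nitrogen, N9. It also reasoned that C7 should be the more electrophilic alkyne carbon. It expected a shorter N8-C7 than N9-C6 at the transition state. The forecaster concluded that a strongly exothermic closure of the new ring should place the transition state early.

Before any of this can be tested, is there a single saddle point to examine? The optimised structure has a single imaginary frequency of 410i cm-1, and along the path the bonds change in one stage.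

How long are the new bonds at that point? The first of them comes out in the calculation as an N9-C6 distance of 2.19 Å at the transition state. The forecast of 2.30 Å for N9-C6 turned out 0.11 Å too long, which counts as a hit. For the second bond, the same structure has an N8-C7 distance of 2.17 Å. The forecast of 2.17 Å for N8-C7 turned out exactly right, which counts as a hit. A distance means little without its end point, and the finished ring supplies that with an N9-C6 distance of 1.36 Å at the product end of the path and an N8-C7 distance of 1.37 Å.

How far have the bonds come, then? Answering that needs a definition: charges are IAO charges and bond orders are Wiberg bond orders in the IAO basis, at B3LYP-D3(BJ)/def2-SVP. The saddle point carries N9-C6 with a bond order of 0.27 at the transition state and N8-C7 with a bond order of 0.30. Measured against the whole path, the two forming bonds have made 22% of their change in bond order on average, and at the transition state, N8-C7 and N9-C6 are about equally far along. The blind forecast that the transition state would be early holds: the transition state is early.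

What of the bonds already present in the two molecules? The same structure has N9-N4 with a bond order of 1.43 at the transition state, N4-N8 with a bond order of 2.11 and C6-C7 with a bond order of 2.54.

Has charge crossed between the partners by this point? Partner A has taken up 0.03 e of charge at the transition state, and partner B has given up 0.03 e of charge at the transition state.

The energies come next, and each needs a stated footing: unless the sentence names something else, read every energy as electronic energy at ωB97M-V/def2-TZVP on geometries from B3LYP-D3(BJ)/def2-SVP in the gas phase and every barrier as measured from the separated molecules. Which pairing of frontier orbitals has the narrower gap? The gap from the HOMO of partner A to the LUMO of partner B at B3LYP-D3(BJ)/def2-SVP, 7.0 eV, is larger than the gap from the HOMO of partner B to the LUMO of partner A at B3LYP-D3(BJ)/def2-SVP, 6.6 eV.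

What separates the two ends of the path? Between them the calculation has a reaction energy that comes to -73.7 kcal/mol between the separate, relaxed molecules of the two sides, in electronic energy at ωB97M-V/def2-TZVP//B3LYP-D3(BJ)/def2-SVP in the gas phase.

What does it cost to bring the partners into their shapes at the saddle point, and what comes back from their contact? The 19.3 kcal/mol of electronic energy to distort partner A, the 8.0 kcal/mol of electronic energy to distort partner B and the electronic interaction energy of -13.6 kcal/mol between them add up to the barrier of 13.7 kcal/mol in electronic energy above the separated molecules at B3LYP-D3(BJ)/def2-SVP in the gas phase.

That leaves the question of the height itself, on the footing stated for this text. The climb comes out as a 19.7 kcal/mol barrier above the separated molecules, in electronic energy at ωB97M-V/def2-TZVP//B3LYP-D3(BJ)/def2-SVP in the gas phase. The blind forecast of 23.0 kcal/mol for the barrier in electronic energy above the separated molecules at ωB97M-V/def2-TZVP//B3LYP-D3(BJ)/def2-SVP in the gas phase turned out 3.3 kcal/mol too high.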